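`C[C:7](C)=[CH:5][N+](=O)[O-].Fc1c(F)c(F)c([C:10](=[O:6])[O:9][OH:8])c(F)c1F>>C[C:7]1(C)[C@@H:5]([N+](=O)[O-])[O:8]1.Fc1c(F)c(F)c([C:10]([OH:6])=[O:9])c(F)c1F`

`C[C:7](C)=[CH:5][N+](=O)[O-].Fc1cc(F)cc([C:10](=[O:6])[O:9][OH:8])c1>>C[C:7]1(C)[C@@H:5]([N+](=O)[O-])[O:8]1.Fc1cc(F)cc([C:10]([OH:6])=[O:9])c1`

The two reactions drawn here belong to one class: read from left to right, each is an epoxidation of an alkene by a peracid (the Prilezhaev reaction).

One change separates the two: three ring hydrogens of the 3,5-difluorophenyl member are fluorines in the pentafluorophenyl member. They stand on the two ring positions flanking the carbon bonded to C10 and on the position opposite that carbon. The other two ring fluorines are common to both members.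

The alkene is the same in both. C7 carries two methyl groups and is double-bonded to C5, which carries one hydrogen and a nitro group. In each peracid, the aryl ring is bonded to C10. C10 is double-bonded to O6 and single-bonded to O9, O9 is joined to O8, and O8 carries H8.

The bond changes are the same for both members. C7-O8 forms and C5-O8 forms. O8-O9 breaks, O8-H8 breaks, and H8-O6 forms. C7-C5 drops to a single bond, O9-C10 rises to a double bond, and C10-O6 drops to a single bond.

The varied group is on C10, which keeps its three neighbours as drawn while its two bonds to oxygen trade double for single. The fluorines that differ are further off, on the ring, and no ring atom gains or loses a bond.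

One product is the same epoxide in both: a three-membered ring of two carbons and one oxygen, with the two methyl groups on one ring carbon and the nitro group on the other. The other product is each member's carboxylic acid, with the former H8 on O6 and O9 as the carbonyl oxygen.

No structure is optimised anew in the solvent model: the geometries are the gas-phase ones; the zero of both barriers is the separated molecules; which barrier is the lower is said only for gaps over 1.0 kcal/mol; the barriers are given in electronic energy, all of them at B3LYP-D3(BJ)/def2-SVP.

In the gas phase the barrier is 13.1 kcal/mol for the pentafluorophenyl member and 14.1 kcal/mol for the 3,5-difluorophenyl member: 1.0 kcal/mol apart, and so too close to call.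

The pentafluorophenyl member's barrier stands at 12.4 kcal/mol and the 3,5-difluorophenyl member's at 13.6 kcal/mol in a conductor-like polarizable continuum model of toluene: the pentafluorophenyl member has the lower barrier, by 1.2 kcal/mol.

Between the gas phase and the conductor-like model of toluene the two barriers move by -0.7 kcal/mol (the pentafluorophenyl member) and -0.5 kcal/mol (the 3,5-difluorophenyl member): the gap (the 3,5-difluorophenyl member's barrier less the pentafluorophenyl member's) goes from +1.0 kcal/mol to +1.2 kcal/mol and so moves by 0.2 kcal/mol.

With 549 pairs of 402 reactions of this class counted, the same change of medium moves a barrier by 0.8 kcal/mol in the median and a pair's gap by 0.3 kcal/mol, sizes without sign; eight of ten gaps move by 0.7 kcal/mol or less; the order that is called in the gas phase, in 388 pairs, stands in the conductor-like model of toluene in 357, is turned round in none and is too close to call in 31; this pair is one of those counted.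

For a further pair of this class, the gap in the gas phase carries over to the conductor-like model of toluene as it is, within 0.7 kcal/mol in eight cases of ten; a barrier by itself moves by 0.8 kcal/mol in the median, at least twice as far as a gap (0.3 kcal/mol); how true the continuum model is lies outside these numbers.

This pair's gap moves by 0.2 kcal/mol, within the allowance of 0.7 kcal/mol; and an order that cannot be called in the gas phase is called in the conductor-like model of toluene: the lower barrier is the pentafluorophenyl member's.

How often such an estimate holds was counted on some computed cases of the class; for further cases it may hold less often.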